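The bonds to make and break can be read straight off `CC(C)(C)C[C:6]#[CH:1].C1CO[BH:5]O1>>CC(C)(C)C[C:6](=[CH2:1])[B:5]1OCCO1`: C6-B5 forms, C1-H5 forms and B5-H5 breaks. On the left, C6 and C1 are the two carbons of a triple bond at the end of a chain, and C6 carries the methylene group that leads to the tert-butyl group. On the right, C6-C1 is drawn as a double bond, C6 holds the boron and C1 has two hydrogens. B5 stands in a five-membered ring with two oxygens and two carbons, and that ring comes through unchanged. As drawn, from left to right, this step is a hydroboration of an alkyne by a free monomeric borane, boron and hydrogen adding to one side over four centres.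

As a synthetic chemist, I want one thing from a calculation on this: a height for the pass. The saddle point and the minima on both sides were optimised at B3LYP-D3(BJ)/def2-SVP, and every other level here is a single point on those geometries. The level is B3LYP-D3(BJ)/def2-SVP in the gas phase, the energies are given in electronic energy and a barrier is counted from the separated molecules, unless something else is named. What happens to the barrier when only the basis set is swapped? And when only the functional is swapped?

Take the basis set to begin with. In electronic energy in the gas phase, the change from B3LYP-D3(BJ)/def2-SVP to B3LYP-D3(BJ)/6-31G(d)//B3LYP-D3(BJ)/def2-SVP raises the barrier, counted from the separated molecules, by 2.5 kcal/mol. In electronic energy in the gas phase, the change from B3LYP-D3(BJ)/def2-SVP to B3LYP-D3(BJ)/def2-TZVP//B3LYP-D3(BJ)/def2-SVP raises the barrier, counted from the separated molecules, by 5.7 kcal/mol. Now the swap of functional. In electronic energy in the gas phase, the change from B3LYP-D3(BJ)/def2-SVP to PBE0-D3(BJ)/def2-SVP//B3LYP-D3(BJ)/def2-SVP lowers the barrier, counted from the separated molecules, by 6.9 kcal/mol.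

Those are differences, and what I plan around is the height itself. Taken in the same order, the starting figure is a barrier of 30.7 kcal/mol in electronic energy above the separated molecules at B3LYP-D3(BJ)/def2-SVP in the gas phase. With the basis set swapped, the step stands at a barrier of 33.2 kcal/mol in electronic energy above the separated molecules at B3LYP-D3(BJ)/6-31G(d)//B3LYP-D3(BJ)/def2-SVP in the gas phase. The second swap of basis set gives a barrier of 36.4 kcal/mol in electronic energy above the separated molecules at B3LYP-D3(BJ)/def2-TZVP//B3LYP-D3(BJ)/def2-SVP in the gas phase. The swap of functional leaves a barrier of 23.8 kcal/mol in electronic energy above the separated molecules at PBE0-D3(BJ)/def2-SVP//B3LYP-D3(BJ)/def2-SVP in the gas phase.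

What about the far end of the path, with C6-B5 and C1-H5 in place? What is the energy difference between the two sides? For the whole change from left to right, the calculation finds a reaction energy that comes to -50.6 kcal/mol in electronic energy between the separate, relaxed molecules of the two sides at B3LYP-D3(BJ)/def2-SVP in the gas phase. Beside it stands a reaction energy that comes to -50.5 kcal/mol in electronic energy between the separate, relaxed molecules of the two sides at B3LYP-D3(BJ)/6-31G(d)//B3LYP-D3(BJ)/def2-SVP in the gas phase. The next figure is a reaction energy that comes to -45.2 kcal/mol in electronic energy between the separate, relaxed molecules of the two sides at B3LYP-D3(BJ)/def2-TZVP//B3LYP-D3(BJ)/def2-SVP in the gas phase. The fourth is a reaction energy that comes to -54.7 kcal/mol in electronic energy between the separate, relaxed molecules of the two sides at PBE0-D3(BJ)/def2-SVP//B3LYP-D3(BJ)/def2-SVP in the gas phase.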